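`C1CC1[NH2+:4][BH3-:1].C[C:3](C(F)(F)F)=[O:2]`

Let me read the drawing. B1 is a boron with a formal minus charge, and it bears three hydrogens, H1 among them. N4 is bonded to B1 and carries a formal plus charge. N4 bears two hydrogens, H4 among them. The amine side holds a ring of three carbons. That ring sits on N4. On the other partner, C3 is the carbonyl carbon. It carries a methyl group and a trifluoromethyl group, and O2 is double-bonded to it.

Here is the whole step: `C1CC1[NH2+:4][BH3-:1].C[C:3](C(F)(F)F)=[O:2]>>C1CC1[NH:4][BH2:1].C[C@H:3](C(F)(F)F)[OH:2]`.

The step drawn here, read from left to right, is a transfer of two hydrogens from an amine borane to a carbonyl group.

Now the bookkeeping. H4-O2 forms. H1-C3 forms. H4-N4 breaks. B1-H1 breaks. So H1 moves from B1 to C3, and H4 moves from N4 to O2. Both hydrogens start on one partner, on the neighbouring atoms B1 and N4. Both end on the other partner, on the neighbouring atoms C3 and O2. C3-O2 drops to a single bond. That much is settled from the drawing.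

I will follow these four bonds by length and by bond order. Let me fix the term: by bond order is meant the Wiberg bond order in the IAO basis. I also need a reference for energies. Barriers are counted from the complex of the two partners; unless something else is named they are given in electronic energy, in the gas phase, at B3LYP-D3(BJ)/def2-SVP.

The atoms to watch on the path are H1 and H4. 25% into the stretch of the path in which the bonds change, the electronic energy at B3LYP-D3(BJ)/def2-SVP in the gas phase stands at 5.0 kcal/mol above the complex of the two partners; H4-O2 is 1.64 Å long (bond order 0.12), H1-C3 is 1.71 Å long (0.17), H4-N4 is 1.05 Å long (0.77), B1-H1 is 1.26 Å long (0.76).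

Now the saddle point. Where does the transition state lie? The transition state comes at 40% of the stretch of the path in which the bonds change. How high is it? The calculation gives a barrier in electronic energy above the complex of the two partners at B3LYP-D3(BJ)/def2-SVP in the gas phase that comes to 5.9 kcal/mol. Beside it stands a barrier in electronic energy above the complex of the two partners at ωB97M-V/def2-TZVP//B3LYP-D3(BJ)/def2-SVP in the gas phase that comes to 10.0 kcal/mol. How far have the bond changes come there? Judged by how far the bond changes have come at the transition state, 32% on average (under 40% early, over 60% late), the transition state is early; the per cent of the stretch says where it lies on the way, which is another measure. Which has come further there, B1-H1 or H4-N4? At the transition state, B1-H1 is further along than H4-N4. And H4-O2 set against H4-N4? H4-O2 and H4-N4 are about equally far along at the transition state.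

Now H4 itself. Do H4-O2 and H4-N4 change together or one after the other? Along the path H4-O2 and H4-N4 change together. I want the places for H4 as well. H4-O2 is half changed at 49% of the stretch of the path in which the bonds change, and H4-N4 is half changed at 49% of that stretch. Now H1, moving from B1 to C3. B1-H1 is half changed at 42% of that stretch, and H1-C3 is half changed at 43% of that stretch.

The atoms to read now are O2 and C3. 99% into the stretch of the path in which the bonds change, the electronic energy at B3LYP-D3(BJ)/def2-SVP in the gas phase stands at 15.5 kcal/mol below the complex of the two partners; H4-O2 is 0.98 Å long (bond order 0.80), H1-C3 is 1.11 Å long (0.86), H4-N4 is 1.95 Å long (0.07), B1-H1 is 1.88 Å long (0.07). The point at 99% of that stretch is not the path's end: its energy stands 7.5 kcal/mol above the minimum at the product end of the path. Across the path, the calculation finds a reaction energy in electronic energy between the minima at the two ends of the path at B3LYP-D3(BJ)/def2-SVP in the gas phase that comes to -23.0 kcal/mol.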